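`O=[C:7]([CH:1]=[N+:6]=[N-:9])[CH2:8]F>>[N:9]#[N:6].O=[C:7]=[CH:1][CH2:8]F`

`O=[C:7]([CH:1]=[N+:6]=[N-:9])[CH2:8]C1OCCO1>>[N:9]#[N:6].O=[C:7]=[CH:1][CH2:8]C1OCCO1`

The two reactions drawn here belong to one class: read from left to right, each is a Wolff rearrangement.

The reacting core is shared: in both the fluoro member and the 1,3-dioxolan-2-yl member, a diazoketone unit runs from the carbonyl carbon C7 to C1, which carries one hydrogen and N6, with N9 at the end of the diazo chain. Formal charges as drawn: plus on N6, minus on N9. C7 holds the carbonyl oxygen and also C8, a methylene carbon. Bond changes, the same for both: C1-N6 breaks, C8-C7 breaks, and C8-C1 forms, with C8 passing from C7 to its neighbour C1. C7-C1 rises to a double bond, and N6-N9 to a triple bond.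

The changed group sits directly on C8, the atom common to C8-C7 and C8-C1. In the fluoro member that group is a single fluorine atom. In the 1,3-dioxolan-2-yl member it is a saturated ring, bonded to C8 through the ring carbon between the two oxygens. That ring has five atoms: three carbons and two oxygens. Products in each case: dinitrogen from N6 and N9, plus a ketene, with C7 double-bonded to oxygen and to C1, and C1 bonded to C8, which keeps its group.

Each structure is the one optimised at B3LYP-D3(BJ)/def2-SVP, whatever the level of its energy; the numbers compared are electronic energies in the gas phase; a barrier means, for both members, the height above the reactant at its lowest located minimum; gaps of 1.0 kcal/mol or less are left uncalled.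

At M06-2X/def2-TZVP, the fluoro member has a barrier of 41.2 kcal/mol and the 1,3-dioxolan-2-yl member one of 36.8 kcal/mol; between the two lies a gap of 4.4 kcal/mol, the 1,3-dioxolan-2-yl member being the lower.

At ωB97M-V/def2-TZVP the barrier is 36.7 kcal/mol for the fluoro member and 32.4 kcal/mol for the 1,3-dioxolan-2-yl member, a gap of 4.3 kcal/mol with the 1,3-dioxolan-2-yl member as the lower.

The fluoro member's barrier moves by -4.5 kcal/mol from M06-2X/def2-TZVP to ωB97M-V/def2-TZVP, the 1,3-dioxolan-2-yl member's by -4.4 kcal/mol; the gap, the 1,3-dioxolan-2-yl member's barrier less the fluoro member's, goes from -4.4 kcal/mol to -4.3 kcal/mol: a move of 0.1 kcal/mol.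

Over 135 counted pairs, made of 108 reactions of this class, a single barrier moves by a median of 4.1 kcal/mol, the gap of a pair by a median of 0.3 kcal/mol, signs left aside; eight of ten gaps stay within 0.5 kcal/mol; the order that is called at M06-2X/def2-TZVP, in 82 pairs, stands at ωB97M-V/def2-TZVP in 81, is turned round in none and is too close to call in 1; this pair is one of those counted.

Turning to a further pair of the class, carry the gap over from M06-2X/def2-TZVP to ωB97M-V/def2-TZVP unchanged and allow 0.5 kcal/mol, which covers eight cases of ten; a single barrier is another matter: its median move, 4.1 kcal/mol, is at least twice the gap's, 0.3 kcal/mol; these numbers are on the change of level alone, not on how true either level is.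

Worked on this pair: a move of 0.1 kcal/mol, within the allowance of 0.5 kcal/mol; and the order stands: the lower barrier is the 1,3-dioxolan-2-yl member's at M06-2X/def2-TZVP and at ωB97M-V/def2-TZVP.

How often such an estimate holds was counted on some computed cases of the class; for further cases it may hold less often.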